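Which bonds change in the step `C=[C:9]=[O:4].CC[CH:5]=[C:1]=O>>C=[C:9]1[O:4][C:1](=O)[C@@H:5]1CC`, and what barrier does the calculation give for it?

C5-C9 and C1-O4 have to be made. C5-C1 and C9-O4 are double bonds in the reactants, and each drops to a single bond, which leaves both pairs of atoms still joined.

As drawn, from left to right, this step is a [2+2] cycloaddition of two ketenes to a 4-alkylidene beta-lactone (the diketene type).

One molecule, `C=[C:9]=[O:4]`, is the unsubstituted ketene. Its central carbon C9 carries two double bonds, one to the terminal methylene carbon and one to O4, and it bears no other group. The other molecule, `CC[CH:5]=[C:1]=O`, is ethylketene. Its central carbon is C1, double-bonded to C5 on one side and to an unlabelled oxygen on the other. C5 is the substituted end of this ketene, and it bears one hydrogen and the ethyl group. The two ketenes use different kinds of bond: the unsubstituted ketene reacts through its carbon-oxygen bond C9-O4, and ethylketene reacts through its carbon-carbon bond C5-C1. The methylene end of the unsubstituted ketene, the oxygen on C1 and the ethyl group stay outside the list of changing bonds.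

The new ring in `C=[C:9]1[O:4][C:1](=O)[C@@H:5]1CC` has four members, C5, C9, O4 and C1, with O4 as its one oxygen. C9 bears the exocyclic methylene group through a double bond, C1 bears the carbonyl oxygen, and C5, with its hydrogen and ethyl group, is now a stereocentre drawn with a defined configuration.

The geometries come from B3LYP-D3(BJ)/def2-SVP; the barriers, electronic energies in the gas phase, count from the separated molecules. This step's barrier is 18.9 kcal/mol at B3LYP-D3(BJ)/def2-SVP and 20.1 kcal/mol at B3LYP-D3(BJ)/def2-TZVP: it moves by +1.2 kcal/mol. That move has a median of +2.5 kcal/mol in its class (266 steps computed alike) and runs from +1.2 kcal/mol to +3.4 kcal/mol in eight of ten: this step lies at the lower edge of that span. For a next step of this class computed alike: add the class's median to the barrier at B3LYP-D3(BJ)/def2-SVP and allow for 1.3 kcal/mol: so near the sum came to the barrier at B3LYP-D3(BJ)/def2-TZVP in eight of ten or more of these steps. For this step the sum is 21.4 kcal/mol and the barrier at B3LYP-D3(BJ)/def2-TZVP 20.1 kcal/mol: 1.3 kcal/mol apart, within the allowance.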